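Start with the left side of this reaction and read what stands around the reacting atoms: `COC(=O)[C@@H:5](C)[C:7](=O)[CH:3]=[N+:4]=[N-:9]>>COC(=O)[C@@H:5](C)[CH:3]=[C:7]=O.[N:4]#[N:9]`. C3 carries one hydrogen and the diazo group, with N4 bonded to it and N9 at the end of the chain. What is the other neighbour of C3? It is C7, the carbon of a ketone carbonyl, so the left side is a diazo ketone. On the other side of C7 stands C5, a stereocentre as drawn, which carries one hydrogen, a methyl group and a methyl ester group. The ester carbon is bonded to C5 and bears no label.

Now the right side. What has become of the diazo group? Its two nitrogens stand apart as a free nitrogen molecule, with N4 and N9 bonded to each other and to nothing else. C3 still has its hydrogen, but it now stands between C5 and C7, and C7 carries only C3 and its oxygen. That is a ketene. Which group has moved? The whole C5 unit, with its hydrogen, methyl group and ester group, has passed from C7 to C3.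

Count the changes. C5-C3 forms, while C5-C7 and C3-N4 break. C7-C3, single as drawn on the left, rises to a double bond, and N4-N9, double as drawn on the left, rises to a triple bond. All of this belongs to one step: a single saddle point links the diazo ketone with the ketene and the nitrogen molecule. How high is that saddle point?

Energies are electronic, at B3LYP-D3(BJ)/def2-SVP; the barrier is counted from the minimum at the reactant end of the path; each number in a solvent rests on single points at the gas-phase geometries and is set against the gas phase; 0.5 kcal/mol or less counts as about the same. The calculation gives this step a barrier of 47.4 kcal/mol in the gas phase. In the conductor-like model acetonitrile lowers the barrier by 0.4 kcal/mol and toluene lowers it by 0.2 kcal/mol: both count as about the same as in the gas phase. In SMD acetonitrile raises the barrier by 0.3 kcal/mol and toluene raises it by 0.8 kcal/mol: the first counts as about the same as in the gas phase. The two continuum models part most for toluene: SMD gives a barrier 1.0 kcal/mol higher than the conductor-like model. C5 carries the same three groups on both sides of the reaction. The charges are IAO charges. The labelled atoms are C3, the diazo carbon; N4 and N9, the two nitrogens; C5, the carbon with the methyl and ester groups; and C7, the ketone carbon: C5-C3 forms, C5-C7 and C3-N4 break, C7-C3 rises to a double bond and N4-N9 rises to a triple bond. At the transition state the labelled atoms bear 0.35 e less charge, signs aside, than at the reactant end of the path. In every 100 steps computed alike whose labelled atoms bear over 0.10 e less charge, signs aside, at the transition state, acetonitrile in the conductor-like model lowers the barrier in 31, raises it in 31 and leaves it about the same in 38: this step belongs to the 38 with about the same barrier; in SMD acetonitrile leaves this step's barrier about the same. This step's gas-phase barrier is better taken from ωB97M-V/def2-TZVP, which on the same geometries gives 37.0 kcal/mol.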